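`CO[CH:2]([OH:3])[NH:5][C:9](C)=O`

A: Start at C2. It carries a methoxy group, the hydroxyl oxygen O3 and the nitrogen N5, and N5 in turn carries C9, the carbonyl carbon of an acetyl group. The reaction as drawn is `CO[CH:2]([OH:3])[NH:5][C:9](C)=O>>C[C:9](=O)[OH:3].[H]/[N:5]=[CH:2]\OC`.

B: Which bonds have to change?

A: Two bonds break and one forms. C9-O3 forms, while N5-C9 and C2-O3 break. C2-N5 rises to a double bond. The hydroxyl oxygen O3 thus moves from C2 to C9, and the methoxy group stays on C2.

B: So what becomes of the two halves?

A: C9, with its methyl group, its carbonyl oxygen and now O3, ends up in `CC(=O)O`. C2 and N5, with the methoxy group, end up in `[H]/N=C\OC`.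

B: Where was the saddle point located?

A: The saddle point and the minima on both sides were optimised at B3LYP-D3(BJ)/def2-SVP. At the saddle point, the reacting atoms C2, O3, C9 and N5 form a ring of four atoms. The levels M06-2X/def2-TZVP and ωB97M-V/def2-TZVP are single points on those geometries.

B: How high is the barrier, then, and how far does its number differ from level to level?

A: To fix the terms, what follows is electronic energy at B3LYP-D3(BJ)/def2-SVP in the gas phase wherever nothing else is named, with each barrier counted from the minimum at the reactant end of the path.

B: What does the first of the two single points do?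

A: As computed, in electronic energy in the gas phase, the change from B3LYP-D3(BJ)/def2-SVP to M06-2X/def2-TZVP//B3LYP-D3(BJ)/def2-SVP raises the barrier, counted from the minimum at the reactant end of the path, by 3.5 kcal/mol.

B: And the second?

A: From that single point, in electronic energy in the gas phase, the change from B3LYP-D3(BJ)/def2-SVP to ωB97M-V/def2-TZVP//B3LYP-D3(BJ)/def2-SVP moves the barrier, counted from the minimum at the reactant end of the path, by 0.4 kcal/mol, which counts as about the same.

B: What are the barriers themselves?

A: In the calculation, on the geometries optimised at B3LYP-D3(BJ)/def2-SVP, the saddle point's and those of the minima on both sides, the barrier in electronic energy above the minimum at the reactant end of the path in the gas phase comes to 61.4 kcal/mol at B3LYP-D3(BJ)/def2-SVP, 64.8 kcal/mol at M06-2X/def2-TZVP and 61.7 kcal/mol at ωB97M-V/def2-TZVP.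

B: And what separates the two ends of the path?

A: The optimised minima give an 11.6 kcal/mol reaction energy in electronic energy between the minima at the two ends of the path at B3LYP-D3(BJ)/def2-SVP in the gas phase. The single points then give a 12.1 kcal/mol reaction energy in electronic energy between the minima at the two ends of the path at M06-2X/def2-TZVP//B3LYP-D3(BJ)/def2-SVP in the gas phase, and an 11.3 kcal/mol reaction energy in electronic energy between the minima at the two ends of the path at ωB97M-V/def2-TZVP//B3LYP-D3(BJ)/def2-SVP in the gas phase.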